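Let us start at the board with the drawing: `CC(C)C[C:3]#[CH:7].C[B:9](Cl)[Cl:6]>>CC(C)C/[C:3](=[CH:7]/[Cl:6])[B:9](C)Cl`. The forecaster thought of the empty orbital on boron as the place where the triple bond would first be engaged. The step drawn here, read from left to right, is a haloboration of an alkyne, boron and the halogen adding to one side over four centres. Partner A is `[CH:7]#[C:3]CC(C)C`, which bears C3 and C7, and partner B is `C[B:9](Cl)[Cl:6]`, which bears Cl6 and B9.

Before we go on, we read what the drawing itself tells us. C3 carries the isobutyl group, and C7 is the terminal carbon with its one hydrogen. Boron carries a methyl group and two chlorines, and Cl6 is the one that moves. C3-B9 forms, C7-Cl6 forms and B9-Cl6 breaks, so boron ends up on the inner carbon and the chlorine on the outer one. The triple bond between C3 and C7 becomes a double bond, and the second chlorine stays on boron.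

Now back to the forecaster's line of thought. The forecaster reasoned that the isobutyl group would ease the electron deficiency, which it mistakenly took to be growing at C3; with boron bonding to C3, the deficiency grows at C7. It thought the methyl group on boron should weaken the pull of boron on the alkyne and push the barrier up. It argued that a four-centre addition using a vacant boron orbital should escape the orbital ban that a pure hydrocarbon cycloaddition would meet. The forecaster judged that one figure for the barrier should capture these effects.

The forecaster argued that chlorine passing between two centres should distort the geometry and bring the transition state toward the middle, and it concluded that the transition state would be central. The forecaster pictured the boron-carbon contact running ahead of the chlorine transfer. It expected the forming carbon-chlorine contact to be still long at the transition state, and it expected the boron-chlorine bond to be clearly stretched from its normal value.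

We turn to the calculation, and first to the height of the climb. Energies are given in electronic energy at ωB97M-V/def2-TZVP//B3LYP-D3(BJ)/def2-SVP in the gas phase, unless something else is named, and a barrier is counted from the separated molecules. Where does the energy of the climb go? The 15.9 kcal/mol of electronic energy to distort partner A, the 28.9 kcal/mol of electronic energy to distort partner B and the electronic interaction energy of -29.4 kcal/mol between them add up to the barrier of 15.4 kcal/mol in electronic energy above the separated molecules at B3LYP-D3(BJ)/def2-SVP in the gas phase. The electronic distortion energy of partner A at B3LYP-D3(BJ)/def2-SVP in the gas phase, 15.9 kcal/mol, is smaller than that of partner B, 28.9 kcal/mol. On the frontier orbitals, the gap from the HOMO of partner B to the LUMO of partner A at B3LYP-D3(BJ)/def2-SVP, 9.4 eV, is larger than the gap from the HOMO of partner A to the LUMO of partner B at B3LYP-D3(BJ)/def2-SVP, 6.1 eV.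

The barrier we are after is a barrier of 18.6 kcal/mol in electronic energy above the separated molecules at ωB97M-V/def2-TZVP//B3LYP-D3(BJ)/def2-SVP in the gas phase. The blind forecast of 18.0 kcal/mol for the barrier in electronic energy above the separated molecules at ωB97M-V/def2-TZVP//B3LYP-D3(BJ)/def2-SVP in the gas phase was 0.6 kcal/mol too low, which counts as a hit. Over the whole step the calculation has a -13.4 kcal/mol reaction energy in electronic energy between the separate, relaxed molecules of the two sides at ωB97M-V/def2-TZVP//B3LYP-D3(BJ)/def2-SVP in the gas phase.

Next we look at the saddle point, which carries a single imaginary frequency of 270i cm-1. Of the stretching of the three forming and breaking bonds in the imaginary mode, C7-Cl6 makes up 64%. For the bond from boron to the inner carbon, the optimised structure has C3-B9 measuring 1.70 Å at the transition state, with C3-B9 measuring 1.57 Å at the product end of the path.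

At the terminal carbon we read C7-Cl6 measuring 2.39 Å at the transition state, with C7-Cl6 measuring 1.75 Å at the product end of the path. The blind forecast of 2.45 Å for C7-Cl6 at the transition state was 0.06 Å too long, which counts as a hit.

The bond that boron gives up starts from B9-Cl6 measuring 1.77 Å at the reactant end of the path and stands at B9-Cl6 measuring 1.98 Å at the transition state. The forecast of 2.15 Å for B9-Cl6 was 0.17 Å too long.

How far has each bond come at that point? By bond order is meant the Wiberg bond order in the IAO basis, by charge the IAO charge, at B3LYP-D3(BJ)/def2-SVP. The computed values are C3-B9 with a bond order of 0.64 at the transition state, C7-Cl6 with a bond order of 0.29 and B9-Cl6 with a bond order of 0.76. C3-B9 has made 63% of its change in bond order, and C7-Cl6 has made 28% of its change in bond order. B9-Cl6 has made 38% of its change in bond order. Charge moves between the molecules as well: partner A has given up 0.29 e of charge at the transition state, and partner B has taken up 0.29 e of charge at the transition state. The three forming and breaking bonds have made 43% of their change in bond order on average at the transition state, and the calculation reports a synchronicity of 0.77 at the transition state. The blind forecast that the transition state would be central holds: this is a central transition state.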